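Start with the ring in which the bonds change: at the transition state of `Fc1ccc([C@@H:9]([C:2]#[CH:6])[O:1][CH:5]=[CH2:8])cc1>>Fc1ccc([CH:9]=[C:2]=[CH:6][CH2:8][CH:5]=[O:1])cc1` the reacting atoms form a ring of six atoms. Which atoms are they? Walk along the chain of the reactant as drawn. C8 is the terminal methylene carbon of the vinyl group, C5 is its neighbour, and C5 carries O1, the ether oxygen. O1 is bonded to C9, the benzylic carbon, which also bears a hydrogen and the fluorophenyl group. C9 carries C2, the inner carbon of the alkyne, and C6 is the terminal alkyne carbon. The two ends of this chain are C8 and C6.

Which bond is new? C8-C6 forms, and it joins the vinyl end to the alkyne end. Which bond is lost? O1-C9 breaks, and the ether link at the benzylic carbon is gone. What happens to the remaining bonds of the chain? C5-O1 rises to a double bond, and C5 becomes the aldehyde carbon. C8-C5 drops to a single bond, and C8 ends up as a methylene carbon between C5 and C6. C9-C2 rises to a double bond. C2-C6 drops to a double bond from the triple bond of the alkyne.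

Now read the product, `[O:1]=[CH:5][CH2:8][CH:6]=[C:2]=[CH:9]c1ccc(F)cc1`. C9, C2 and C6 form the allene, with the fluorophenyl group on C9 and the new chain on C6. C6 bears C8, C8 bears C5, and C5 carries the aldehyde oxygen O1. All six changes belong to this one step.

No structure was relaxed in a solvent: each number there rests on single points at the gas-phase geometries and is set against the gas phase; energies are electronic, at B3LYP-D3(BJ)/def2-SVP, the barrier counted from the minimum at the reactant end of the path; 0.5 kcal/mol or less counts as about the same. For this step, the calculation gives a barrier of 22.8 kcal/mol in the gas phase. In acetonitrile the conductor-like model lowers the barrier by 0.7 kcal/mol and SMD lowers it by 0.9 kcal/mol. In toluene the conductor-like model lowers the barrier by 0.3 kcal/mol and SMD lowers it by 0.9 kcal/mol: the first counts as about the same as in the gas phase. Acetonitrile and toluene leave the barrier about where the other does, 0.4 kcal/mol apart, both in the conductor-like model. The fluorine stands on the aryl ring, para to C9, outside the six reacting atoms. The charges are IAO charges. The labelled atoms are the six of the chain as drawn, C8, C5, O1, C9, C2 and C6, and at them C8-C6 forms, O1-C9 breaks, C5-O1 and C9-C2 each rise to a double bond, C8-C5 drops to a single bond and C2-C6 drops to a double bond. The labelled atoms bear about as much charge, whatever its sign, at the transition state as at the reactant end of the path. Of every 100 steps computed alike whose labelled atoms bear about as much charge, signs aside, at the transition state, acetonitrile in the conductor-like model lowers the barrier in 51, leaves it about the same in 33 and raises it in 16: this step is one of the 51 with the lower barrier; in SMD acetonitrile lowers this step's barrier.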